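`C=CC[N:5]=[N+:7]=[N-:2].C[C:8]([N+](=O)[O-])=[CH2:4]`

On C8 of `C[C:8]([N+](=O)[O-])=[CH2:4]` sit two groups, a methyl group and a nitro group, and C8 carries a double bond to C4, a methylene end with two hydrogens and no further substituent. The partner `C=CC[N:5]=[N+:7]=[N-:2]` is an azide: a chain of three nitrogens in which N2 is the terminal atom and bears no substituent, N7 is the central atom, and N5 bears an allyl group. The methylene carbon of that allyl group stands directly on N5 and separates it from the carbon-carbon double bond at the far end of the chain. As drawn, the azide chain has a positive formal charge on N7 and a negative one on N2, and the nitro group has its own pair of opposite charges on nitrogen and oxygen.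

The two molecules join at both ends of the azide chain. In one step the N5-C4 bond forms between the allyl-bearing nitrogen and the methylene end, the N2-C8 bond forms between the terminal nitrogen and the carbon with the methyl and nitro groups, and C4-C8 and N5-N7 each drop to a single bond. Every atom of the two reactants stands in the product.

The product `C=CC[N:5]1[CH2:4][C@@:8](C)([N+](=O)[O-])[N:2]=[N:7]1` is a five-membered ring of three nitrogens and two carbons. In this ring N5 carries the allyl group, whose double bond is drawn unchanged, and is bonded to N7 and C4. N7 and N2 share the one double bond of the ring, and both are neutral as drawn. C4 is a ring methylene between N5 and C8. C8 now holds four different substituents, namely N2, C4, the methyl group and the nitro group, and is drawn as a stereocentre with one configuration.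

This reaction's class has a card, which rests on 46 reactions of our own computing; each is, as drawn, a 1,3-dipolar cycloaddition of an azide to an alkene, and has a path that joins its two ends; all of them are computed here along the path that bonds the substituted carbon of the alkene to the terminal nitrogen of the azide, and pair an azide with a 1,1-disubstituted alkene. At ωB97M-V/def2-TZVP//B3LYP-D3(BJ)/def2-SVP in the gas phase, all energies are electronic; a barrier counts from the separated molecules. From 15.7 kcal/mol to 22.0 kcal/mol run the middle eight tenths of the card's barriers; the median of all is 19.2 kcal/mol. The card's test on itself: each member is left out in turn and given the median of the others; the mean absolute error is 2.5 kcal/mol, and 33% of the estimates lie within two kcal/mol. This reaction's own estimate, made without it, is 19.2 kcal/mol. Calculated, the barrier is 15.5 kcal/mol. That lies under the lower end of the span of the card's middle eight tenths. The estimate missed by 3.7 kcal/mol, too high; that is larger than the card's mean error of 2.5 kcal/mol. At the saddle point, N5-C4: between 2.02 Å and 2.18 Å in eight of ten of the card's reactions, 2.14 Å by the card's estimate, 2.04 Å in the calculation; N2-C8: between 2.14 Å and 2.28 Å in eight of ten of the card's reactions, 2.18 Å by the card's estimate, 2.27 Å in the calculation. By how far its bonds have changed, this is an early transition state.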